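In `[Cl:6][C:8][Cl:5].CCCC(C)(C)[C:4]#[CH:3]>>CCCC(C)(C)[C:4]1=[CH:3][C@@:8]1([Cl:6])[Cl:5]`, the reacting carbon C8 bears the two chlorine atoms Cl5 and Cl6, the reacting carbon C3 bears one hydrogen, and the reacting carbon C4 bears a carbon that carries two methyl groups and a propyl chain. As drawn, from left to right, this step is an addition of a singlet carbene to an alkyne (a cyclopropene forms). On the left stand two molecules. The first, `[Cl:6][C:8][Cl:5]`, is dichlorocarbene, a neutral species in which C8 has two neighbours, both of them chlorine. The second, `[CH:3]#[C:4]C(C)(C)CCC`, is a terminal alkyne, with C3 at the open end of the triple bond C3-C4 and C4 joined to the rest of the chain. On the right stands one molecule, `CCCC(C)(C)[C:4]1=[CH:3][C:8]1([Cl:6])[Cl:5]`, with a three-membered ring. The new bonds on the product side are C8-C3 and C8-C4, which link the carbene carbon to both alkyne carbons. No bond between labelled atoms is gone as drawn. C3-C4, a triple bond on the left, is a double bond on the right, inside the ring. C8 has four neighbours on the right: C3, C4, Cl5 and Cl6. C3 and C4 each have three neighbours there, and C8 is the atom they share. Only the level of the energy changes: the geometries are those of B3LYP-D3(BJ)/def2-SVP; by reaction energy is meant the difference between the separate, relaxed molecules of the two sides; all energies are electronic energies in the gas phase. This step's reaction energy is -75.6 kcal/mol at B3LYP-D3(BJ)/def2-SVP and -66.2 kcal/mol at B3LYP-D3(BJ)/def2-TZVP, a shift of +9.4 kcal/mol. In this class, with 239 steps counted, the shift has a median of +8.1 kcal/mol, eight of ten from +6.8 kcal/mol to +9.2 kcal/mol; this step, one of those counted, lies over that span. As to a further step of the class, the estimate of the reaction energy at B3LYP-D3(BJ)/def2-TZVP is the value at B3LYP-D3(BJ)/def2-SVP plus 8.1 kcal/mol; the margin is 1.3 kcal/mol (how far the span above reaches from its median); it is the shift's spread that the margin measures: how near either level comes to the true value is another matter. On this step: -75.6 kcal/mol plus 8.1 kcal/mol gives -67.5 kcal/mol; at B3LYP-D3(BJ)/def2-TZVP the calculation gives -66.2 kcal/mol; the difference, 1.3 kcal/mol, is inside the margin; since the margin is the span's longer side, a step beyond the end nearer the median can still lie inside it.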